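What can be trusted before any calculation? Only what the drawing shows, and the reaction as drawn is `[N-:2]=[N+:1]=[O:3].CCC/[CH:9]=[CH:5]/C>>CCC[C@@H:9]1[O:3][N:1]=[N:2][C@H:5]1C`. Start with the alkene, `CCC/[CH:9]=[CH:5]/C`. Its two double-bonded carbons each carry one hydrogen and one alkyl group: C9 bears a propyl group and C5 bears a methyl group, and the drawing has them trans. The other partner, `[N-:2]=[N+:1]=[O:3]`, is a chain of three atoms, N2, N1 and O3, with the formal negative charge on N2 and the formal positive charge on the central N1. Which end of the chain meets which carbon? The drawing leaves exactly that open, and it allows two answers.

Path 2 makes O3-C9 and N2-C5 and ends in `CCC[C@@H:9]1[O:3][N:1]=[N:2][C@H:5]1C`. Path 1 makes O3-C5 and N2-C9 and ends in `CCC[C@@H:9]1[N:2]=[N:1][O:3][C@H:5]1C`. Two new bonds form on each path, one carbon-oxygen and one carbon-nitrogen; what differs is which carbon takes the oxygen. Each product is a five-membered ring of O3, N1, N2 and the two former alkene carbons. On either path C9-C5 drops to a single bond, and O3-N1 drops to a single bond.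

What could be guessed from this much? The forecaster reasoned that O3 was the electrophilic end of the dipole, which is probably mistaken, since in nitrous oxide that end is normally the terminal nitrogen, N2. The forecaster reasoned that the two alkene carbons differed only by a methyl group against a propyl group, and it judged that difference to be tiny. The forecaster expected that the propyl group would help C9 a little with positive charge, which would nudge the balance towards path 2. The forecaster reasoned that the greater size of the propyl group would push back towards path 1. The forecaster judged that these two small effects would oppose each other, and that the two barriers would come out about the same.

What follows is electronic energy at ωB97M-V/def2-TZVP on geometries from B3LYP-D3(BJ)/def2-SVP in the gas phase, with each barrier counted from the separated molecules, wherever nothing else is named. The blind forecast that the two barriers would come out about the same holds: the barrier in electronic energy above the separated molecules at ωB97M-V/def2-TZVP//B3LYP-D3(BJ)/def2-SVP in the gas phase on path 2, 28.2 kcal/mol, and that on path 1, 28.2 kcal/mol, are about the same.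

What does each transition state look like? In both, the reacting atoms form a ring of five atoms. Has either new bond gone far by then? Progress has to be defined ahead of any answer. The charges are IAO charges and the bond orders are of Wiberg's kind, in the IAO basis, at B3LYP-D3(BJ)/def2-SVP. Take the pair of new bonds on path 2. O3-C9 has made 34% of its change in bond order at the transition state of path 2, and N2-C5 has made 44% of its change in bond order. Now the pair on path 1. O3-C5 has made 34% of its change in bond order at the transition state of path 1, and N2-C9 has made 45% of its change in bond order. How do these figures place the saddle points along the reaction? The transition state is early in both paths.

Is there any gap to speak of between the two barriers? The barrier in electronic energy above the separated molecules at ωB97M-V/def2-TZVP//B3LYP-D3(BJ)/def2-SVP in the gas phase of path 1 and that of path 2 lie 0.0 kcal/mol apart, which counts as about the same. Can one path then be named over the other? Path 1 and path 2 lie too close to name a winner.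

The sceptic still asks whether the two transition states differ in their charges. The two paths are about the same in the charge on O3 and the charge on N2, all at the transition state. That leaves the alkene carbons. O3 bonds to C9 on path 2 and to C5 on path 1. The calculation has a charge of -0.06 e on C9 at the transition state of path 2 beside a charge of -0.11 e on C5. On the other route the pair comes out as a charge of -0.05 e on C5 at the transition state of path 1 and a charge of -0.12 e on C9.

Do the far ends of the two paths tell them apart? The reaction energy in electronic energy between the separate, relaxed molecules of the two sides at ωB97M-V/def2-TZVP//B3LYP-D3(BJ)/def2-SVP in the gas phase on path 2, -14.6 kcal/mol, and that on path 1, -14.3 kcal/mol, are about the same. A last question for the sceptic: how do the two barriers stand at the level of the geometries? The barrier in electronic energy above the separated molecules at B3LYP-D3(BJ)/def2-SVP in the gas phase on path 2, 22.9 kcal/mol, and that on path 1, 22.7 kcal/mol, are about the same.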